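Let's begin with the azide, `COC[N:1]=[N+:8]=[N-:4]`. A methoxymethyl group sits on N1, N8 in the middle carries the positive formal charge, and N4 at the other end carries the negative formal charge and no substituent. On the alkene, `[CH2:3]=[C:7](C#N)C#N`, both cyano groups sit on C7, while C3 is a bare methylene end.

We write the whole step on the board: `COC[N:1]=[N+:8]=[N-:4].N#C[C:7](C#N)=[CH2:3]>>COC[N:1]1[N:8]=[N:4][C:7](C#N)(C#N)[CH2:3]1`. As drawn, from left to right, this step is a 1,3-dipolar cycloaddition of an azide to an alkene. Reading across the arrow, we see two bonds form: N1-C3 is one new bond and N4-C7 is the other. C3-C7 drops to a single bond, and N1-N8 drops to a single bond as well. The product, `COC[N:1]1[CH2:3][C:7](C#N)(C#N)[N:4]=[N:8]1`, has a ring of five atoms, with both cyano groups on the ring carbon C7 and the methoxymethyl group on the ring nitrogen N1.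

We locate the saddle point at B3LYP-D3(BJ)/def2-SVP, and there the reacting atoms form a ring of five atoms. The minima on both sides are optimised at that level too, and every other level we quote is a single point on those geometries. Now we put our questions on the board. How high is the barrier at the level of the geometries? What do the remaining levels give for this saddle point? How far does each of them stand from the first value?

The setting, unless another is named: electronic energy, B3LYP-D3(BJ)/def2-SVP, the gas phase, with a barrier measured from the separated molecules. For the step on the board, the calculation finds a 7.2 kcal/mol barrier at B3LYP-D3(BJ)/def2-SVP in the gas phase, in electronic energy, above the separated molecules. Next we change the basis set and get a 7.1 kcal/mol barrier at B3LYP-D3(BJ)/6-31G(d)//B3LYP-D3(BJ)/def2-SVP in the gas phase, in electronic energy, above the separated molecules. The third level on the board gives a 14.6 kcal/mol barrier at ωB97X-D/def2-TZVP//B3LYP-D3(BJ)/def2-SVP in the gas phase, in electronic energy, above the separated molecules.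

Now the reaction energy, with the levels in the same order. For the whole step we write down a -20.0 kcal/mol reaction energy at B3LYP-D3(BJ)/def2-SVP in the gas phase, in electronic energy, between the separate, relaxed molecules of the two sides. Next in the row comes a -21.2 kcal/mol reaction energy at B3LYP-D3(BJ)/6-31G(d)//B3LYP-D3(BJ)/def2-SVP in the gas phase, in electronic energy, between the separate, relaxed molecules of the two sides. The third entry is a -20.3 kcal/mol reaction energy at ωB97X-D/def2-TZVP//B3LYP-D3(BJ)/def2-SVP in the gas phase, in electronic energy, between the separate, relaxed molecules of the two sides.

Let's set the remaining levels against the level of the geometries, beginning again with the change of basis set. Going from B3LYP-D3(BJ)/def2-SVP to B3LYP-D3(BJ)/6-31G(d)//B3LYP-D3(BJ)/def2-SVP, in electronic energy in the gas phase, moves the barrier, counted from the separated molecules, by 0.1 kcal/mol: the two values count as about the same. We turn to the third level on the board. Going from B3LYP-D3(BJ)/def2-SVP to ωB97X-D/def2-TZVP//B3LYP-D3(BJ)/def2-SVP, in electronic energy in the gas phase, raises the barrier, counted from the separated molecules, by 7.4 kcal/mol.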